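How does this six-membered ring give up carbon dioxide, and how high is the barrier on that path?

Let us read the groups around the reacting atoms off the drawing: `COc1ccc([C:1]2=[CH:9][CH2:5][O:3][C:8](=O)[CH2:6]2)cc1>>COc1ccc([C:1]([CH:9]=[CH2:5])=[CH2:6])cc1.O=[C:8]=[O:3]`. On the left stands one ring of six atoms, and walking round it gives C1, C9, C5, O3, C8, C6 and back to C1. C1 carries the benzene ring, whose methoxy group stands para to C1, and C1 shares the ring's one carbon-carbon double bond with C9. C9 bears a single hydrogen. C5 is a methylene group joined to C9 and to the ring oxygen O3. C8 is the carbonyl carbon of a cyclic ester: it bears O3 and its own carbonyl oxygen. C6 is a second methylene group, and it stands between that carbonyl carbon and C1.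

Now compare the two sides. The right side holds two molecules, so the ring has to open at two places. C8 departs with both its oxygens as carbon dioxide, and for that C6-C8 and C5-O3 break. What remains is a chain of four carbons, C6, C1, C9 and C5, with the aryl group on C1. Count the hydrogens: C6 and C5 stay methylene groups, C9 keeps its one hydrogen, and none moves. C6-C1 rises to a double bond, C9-C5 rises to a double bond, and C1-C9 drops to a single bond, which gives the diene. O3-C8 rises to a double bond, so C8 ends with two double bonds to oxygen. Each of the six ring bonds changes in this one step. What remains to ask is the height of the saddle point between the ring and the two products.

Each number in a solvent rests on single points at the gas-phase geometries, in electronic energy at B3LYP-D3(BJ)/def2-SVP, and is set against the gas phase; the barrier is counted from the minimum at the reactant end of the path; up to 0.5 kcal/mol counts as about the same. For this loss of carbon dioxide the calculation finds a barrier of 34.6 kcal/mol in the gas phase. The conductor-like model lowers the barrier by 3.7 kcal/mol in acetonitrile and lowers it by 1.8 kcal/mol in toluene. SMD lowers the barrier by 2.5 kcal/mol in acetonitrile and lowers it by 0.9 kcal/mol in toluene. The two continuum models part most for acetonitrile: SMD gives a barrier 1.2 kcal/mol higher than the conductor-like model. Charges are IAO charges. The labelled atoms are C1, C9, C5, O3, C8 and C6 of the ring as drawn, and at them C6-C8 and C5-O3 break, while C6-C1, C9-C5 and O3-C8 rise to double bonds and C1-C9 drops to a single bond. At the transition state the labelled atoms bear 0.29 e more charge, signs aside, than at the reactant end of the path. Take 100 steps computed alike whose labelled atoms bear over 0.10 e more charge, signs aside, at the transition state: acetonitrile in the conductor-like model lowers the barrier in 64 of them, leaves it about the same in 20 and raises it in 16; this step is among the 64 with the lower barrier; in SMD acetonitrile lowers this step's barrier.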